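Read off the drawing, the reaction `CC(=O)[N-:4][N+:3](C)=[CH2:9].CO[C:1](C)=[CH2:7]>>CO[C@:1]1(C)[CH2:9][N:3](C)[N:4](C(C)=O)[CH2:7]1` places an acetyl group on N4 and a methyl group on N3, with a methylene end at C9, and places a methoxy group and a methyl group on C1, with a methylene end at C7.

The step drawn here, read from left to right, is a 1,3-dipolar cycloaddition of an azomethine imine to an alkene.

One molecule, `[CH2:9]=[N+:3](C)[N-:4]C(C)=O`, holds a chain of C9, N3 and N4. N3 carries the formal positive charge and is double-bonded to C9, while N4 carries the formal negative charge and is bonded to N3 and to the carbonyl carbon of the acetyl group. The other molecule, `[CH2:7]=[C:1](C)OC`, is an alkene whose double bond is C1-C7; both of its substituents stand on C1, and C7 bears two hydrogens. Two bonds form, C9-C1 and N4-C7: the methoxy-bearing carbon C1 is joined to C9, and the acetyl-bearing nitrogen N4 is joined to C7. C9-N3 drops to a single bond, and C1-C7 drops to a single bond. The product, `CO[C@:1]1(C)[CH2:9][N:3](C)[N:4](C(C)=O)[CH2:7]1`, is a five-membered ring with its two nitrogens adjacent and neutral, N3 bearing the methyl group and N4 the acetyl group. C9 and C7 are ring methylene carbons, and C1 is a stereocentre bearing the methoxy and methyl groups.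

In this class two molecules meet at the saddle point; its barriers here are measured from the separated molecules, at B3LYP-D3(BJ)/def2-SVP, on that level's own geometries and harmonic frequencies, each gas ideal at 1 atm, 298.15 K. Zero-point energy, thermal enthalpy and entropy all change on the way up; the first two changes, and minus the temperature times the third, make the electronic barrier a free energy of activation. A correction of +14.6 kcal/mol leads from this step's barrier of 14.7 kcal/mol in electronic energy to 29.3 kcal/mol in free energy. +14.0 kcal/mol is the entropy term by itself: where two molecules moved and turned freely, one unit does so at the saddle point, and the rest has become vibration. Counted over 101 of the class's steps, the correction has a median of +14.6 kcal/mol; the middle four fifths reach from +13.8 kcal/mol to +15.4 kcal/mol; the step told here lies inside that range. A margin of 0.8 kcal/mol around the electronic barrier plus 14.6 kcal/mol took in at least four in five of these steps: keep it for a further step. On this step the rule predicts 29.3 kcal/mol, the calculation finds 29.3 kcal/mol, 0.0 kcal/mol away, inside the margin.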